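`C[C:7]#[CH:8].C[S:1][OH:2]`

Propyne is a terminal alkyne: C7 carries the methyl group, C8 carries one hydrogen, and the two are joined by the triple bond. Its partner is methanesulfenic acid, where S1 carries a methyl group and O2, and O2 carries H2. The step, with labels: `C[C:7]#[CH:8].C[S:1][OH:2]>>C[C:7](=[CH2:8])[S@:1](C)=[O:2]`. As drawn, from left to right, this step is a syn addition of a sulfenic acid to an alkyne over five centres, giving the vinyl sulfoxide. Two bonds form and one breaks. C7-S1 forms between the internal alkyne carbon and the sulfur. C8-H2 forms at the terminal carbon, and O2-H2 breaks, taking H2 from the oxygen. C8-C7 goes from triple to double as drawn. In the product, C7 bears the methyl group and S1, C8 is a methylene end that includes H2, and S1 bears its methyl group, C7 and a doubly bonded O2.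

Gas phase, electronic energies, barriers from the separated molecules; the geometries come from B3LYP-D3(BJ)/def2-SVP. This step's barrier reads 13.6 kcal/mol at B3LYP/def2-SVP and 8.0 kcal/mol at B3LYP-D3(BJ)/def2-SVP, a move by -5.6 kcal/mol. Computed alike, 338 steps of its class show a median move of -6.4 kcal/mol; between -9.1 kcal/mol and -5.1 kcal/mol fall eight of ten moves: this step lies inside that span. What carries over to a next step computed alike is the barrier at B3LYP/def2-SVP plus the class's median, with an allowance of 2.7 kcal/mol, as an estimate of the barrier at B3LYP-D3(BJ)/def2-SVP: of the steps counted, eight of ten or more bear that out. If nothing is added, this step's barrier at B3LYP/def2-SVP is 5.6 kcal/mol off the one at B3LYP-D3(BJ)/def2-SVP; the sum comes to 7.2 kcal/mol with the median, 0.8 kcal/mol away: within the allowance. This step is one of the 338 steps counted.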